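If the 3-furyl group on the aldehyde is replaced by a pentafluorophenyl group, what happens to the barrier of this ring closure, and what differs at the transition state?

Good question; let us read the drawing before we touch any energy. The 3-furyl reaction is `F/[CH:8]=[CH:2]/[CH:6]=[CH2:4].c1cc(C[CH:5]=[O:3])co1>>F[C@H:8]1[CH:2]=[CH:6][CH2:4][O:3][C@@H:5]1Cc1ccoc1`. The diene `C=C/C=C/F` is the same partner in both reactions, and the pentafluorophenyl reaction simply takes the aldehyde `O=CCc1c(F)c(F)c(F)c(F)c1F` in place of `O=CCc1ccoc1`.

Follow the atoms. Two bonds form: C8-C5 joins the fluorine-bearing end of the diene to the aldehyde carbon, and C4-O3 joins the methylene end of the diene to the aldehyde oxygen. The product holds a ring of six atoms. In the same step C5-O3 drops to a single bond, C8-C2 and C6-C4 drop to single bonds, and C2-C6 rises to a double bond.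

Now find the change. The varied group hangs on a methylene carbon, and that methylene carbon hangs on C5. The group stands on no atom that gains a bond but on a neighbour of one, with the methylene carbon lying between it and C5. Two questions are open. What does a group in that position do to the barrier? And what differs between the two transition states?

Energies come next. Energies are given in electronic energy at ωB97M-V/def2-TZVP//B3LYP-D3(BJ)/def2-SVP in the gas phase and a barrier is counted from the separated molecules, unless something else is named. Each member's transition state is the exo one; the endo paths are not compared here. In the calculation, going from the 3-furyl member to the pentafluorophenyl member raises the barrier in electronic energy above the separated molecules at ωB97M-V/def2-TZVP//B3LYP-D3(BJ)/def2-SVP in the gas phase by 1.9 kcal/mol, from 25.4 kcal/mol to 27.3 kcal/mol.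

Put the two transition states side by side. Start at the atom that carries the methylene carbon: how long is the forming C8-C5 bond in each structure? In the optimised structures, C8-C5 at the transition state of the pentafluorophenyl member, 2.10 Å, is longer than that bond at the transition state of the 3-furyl member, 2.04 Å.

Then take the other new bond, C4-O3, and the charges on the reacting atoms. Charges are IAO charges and bond orders are Wiberg bond orders in the IAO basis, at B3LYP-D3(BJ)/def2-SVP. The two members are about the same in the C4-O3 distance, the charge on C8, the charge on C4 and the charge on C5, all at the transition state. One reacting atom remains: what charge sits on O3, the atom that receives the bond from C4? The charge on O3 at the transition state of the 3-furyl member, -0.45 e, is more negative than that at the transition state of the pentafluorophenyl member, -0.42 e.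

Where on the path do these structures stand? The transition state is central in both members. And where does the step end? Computed for the two sides, the reaction energy in electronic energy between the separate, relaxed molecules of the two sides at ωB97M-V/def2-TZVP//B3LYP-D3(BJ)/def2-SVP in the gas phase for the 3-furyl member, -29.2 kcal/mol, and that for the pentafluorophenyl member, -29.0 kcal/mol, are about the same.

Does the barrier go along with the C8-C5 distance at the transition state here?

In this pair the lower barrier in electronic energy above the separated molecules at ωB97M-V/def2-TZVP//B3LYP-D3(BJ)/def2-SVP in the gas phase goes with the shorter C8-C5 distance at the transition state.

A second computed pair of barriers closes the answer: the barrier in electronic energy above the separated molecules at B3LYP-D3(BJ)/def2-SVP in the gas phase for the 3-furyl member, 19.7 kcal/mol, and that for the pentafluorophenyl member, 20.5 kcal/mol, are about the same.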